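`N#Cc1ccc([N:8]=[N+:5]=[N-:1])cc1.CC(=O)[C:7](C)=[CH2:2]`

Let us begin with the ring of atoms in which the bonds change: at the saddle point, N8, N5, N1, C2 and C7 form a ring of five atoms, and you can find each of them in the reaction as drawn, `N#Cc1ccc([N:8]=[N+:5]=[N-:1])cc1.CC(=O)[C:7](C)=[CH2:2]>>CC(=O)[C@:7]1(C)[N:8](c2ccc(C#N)cc2)[N:5]=[N:1][CH2:2]1`. As drawn, from left to right, this step is a 1,3-dipolar cycloaddition of an azide to an alkene.

What can you read off the structures? N8 carries the benzene ring with the cyano group, and N1 is the terminal nitrogen of the chain N8, N5, N1. C7 bears a methyl group and the acetyl group, and C2 is a methylene end. Two bonds form, N8-C7 and N1-C2, and they close the ring. C7-C2 drops to a single bond, and so does N8-N5. At the saddle point the carbonyl group on C7 is s-trans: its oxygen lies on the side of its bond to C7 away from the double bond C7-C2.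

Where do the structures come from? The saddle point and the minima on both sides were optimised at B3LYP-D3(BJ)/def2-SVP in gas phase, and every other level you meet here is a single point on those structures. That leaves you two questions. How high is the barrier at the level of the geometry, and how far does the number differ from level to level?

What follows is electronic energy at B3LYP-D3(BJ)/def2-SVP in the gas phase, with each barrier counted from the separated molecules, wherever nothing else is named. For this step the calculation gives a barrier of 10.2 kcal/mol in electronic energy above the separated molecules at B3LYP-D3(BJ)/def2-SVP in the gas phase. Beside that stands a -26.8 kcal/mol reaction energy in electronic energy between the separate, relaxed molecules of the two sides at B3LYP-D3(BJ)/def2-SVP in the gas phase.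

Now for the single points. What does the first one give you? You get a barrier of 18.2 kcal/mol in electronic energy above the separated molecules at B3LYP/6-31G(d)//B3LYP-D3(BJ)/def2-SVP in the gas phase. Alongside it comes a -18.0 kcal/mol reaction energy in electronic energy between the separate, relaxed molecules of the two sides at B3LYP/6-31G(d)//B3LYP-D3(BJ)/def2-SVP in the gas phase. Set against B3LYP-D3(BJ)/def2-SVP, B3LYP/6-31G(d)//B3LYP-D3(BJ)/def2-SVP raises the barrier, counted from the separated molecules, by 8.0 kcal/mol; both barriers are in electronic energy in the gas phase.

Now keep the functional of the geometry's level and change the basis set. Here you find a barrier of 14.3 kcal/mol in electronic energy above the separated molecules at B3LYP-D3(BJ)/def2-TZVP//B3LYP-D3(BJ)/def2-SVP in the gas phase. With it goes a -19.8 kcal/mol reaction energy in electronic energy between the separate, relaxed molecules of the two sides at B3LYP-D3(BJ)/def2-TZVP//B3LYP-D3(BJ)/def2-SVP in the gas phase. Set against B3LYP-D3(BJ)/def2-SVP, B3LYP-D3(BJ)/def2-TZVP//B3LYP-D3(BJ)/def2-SVP raises the barrier, counted from the separated molecules, by 4.1 kcal/mol; both barriers are in electronic energy in the gas phase.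

What happens if you keep that basis set and change the functional? The calculation now has a barrier of 13.4 kcal/mol in electronic energy above the separated molecules at PBE0-D3(BJ)/def2-TZVP//B3LYP-D3(BJ)/def2-SVP in the gas phase. Next to it you have a -29.1 kcal/mol reaction energy in electronic energy between the separate, relaxed molecules of the two sides at PBE0-D3(BJ)/def2-TZVP//B3LYP-D3(BJ)/def2-SVP in the gas phase. Set against B3LYP-D3(BJ)/def2-SVP, PBE0-D3(BJ)/def2-TZVP//B3LYP-D3(BJ)/def2-SVP raises the barrier, counted from the separated molecules, by 3.2 kcal/mol; both barriers are in electronic energy in the gas phase.

And the last functional on that basis set? It comes to a barrier of 16.9 kcal/mol in electronic energy above the separated molecules at ωB97M-V/def2-TZVP//B3LYP-D3(BJ)/def2-SVP in the gas phase. Its companion is a -29.8 kcal/mol reaction energy in electronic energy between the separate, relaxed molecules of the two sides at ωB97M-V/def2-TZVP//B3LYP-D3(BJ)/def2-SVP in the gas phase. Set against B3LYP-D3(BJ)/def2-SVP, ωB97M-V/def2-TZVP//B3LYP-D3(BJ)/def2-SVP raises the barrier, counted from the separated molecules, by 6.7 kcal/mol; both barriers are in electronic energy in the gas phase.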